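The forecaster could see the drawn structures, the bonds that change, the level and the medium. It could see no number of the calculation, neither an energy nor a distance.

What is there to see? The step as drawn runs `CCC(=O)CC[C@@:9](C)([CH3:4])[Se@@:5](C)=[O:3]>>CCC(=O)CC[C:9](C)=[CH2:4].C[Se:5][OH:3]`. The reacting carbon C9 is tertiary: it carries a chain, two methyl groups and Se5. The chain runs from C9 through two methylene groups to a ketone, which carries an ethyl group. One of the two methyl groups on C9 is C4, and it holds H4. Se5 bears a further methyl group and the oxygen O3.

Which bonds are at stake? The H4-O3 bond forms, while the H4-C4 and C9-Se5 bonds break. The C4-C9 bond rises to a double bond, and the Se5-O3 bond drops to a single bond. The products are the terminal alkene `[CH2:4]=[C:9](C)CCC(=O)CC` and `C[Se:5][OH:3]`, in which the former H4 sits on O3.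

The step drawn here, read from left to right, is a selenoxide syn elimination.

What should the barrier be? The forecaster reasoned that a tertiary carbon would weaken the C9-Se5 bond. It also reasoned that such a carbon would stabilize the developing double bond. It expected a barrier lowered by both effects.

How should the changing bonds look at the saddle point? The forecaster expected C9-Se5 to be stretched but still unbroken. It expected H4 to stand roughly midway in its transfer from C4 to O3.

And the character of the transition state as a whole? The forecaster reasoned that O3 was a strong base toward the polarized H4-C4 bond. It thought the C9-Se5 bond already weak. It concluded that the transition state should be central, balanced between reactant and product.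

How many stages does the computed route have? The path has a single stage. The saddle point on it has a single imaginary frequency of 908i cm-1.

Which bonds carry that motion? Of the stretching of the three forming and breaking bonds in the imaginary mode, H4-O3 makes up 55%. Of the stretching of the three forming and breaking bonds in the imaginary mode, H4-C4 makes up 44%. Of the stretching of the three forming and breaking bonds in the imaginary mode, C9-Se5 makes up 1%.

How far has the carbon-selenium bond been stretched? The computed path begins with C9-Se5 measuring 2.05 Å at the reactant end of the path and comes to C9-Se5 measuring 2.59 Å at the transition state. The forecast of 2.35 Å for C9-Se5 is 0.24 Å shorter than the calculated value.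

And the hydrogen in transit? On its carbon side the path begins with H4-C4 measuring 1.10 Å at the reactant end of the path, and the saddle point has H4-C4 measuring 1.30 Å at the transition state. On its oxygen side the path ends with H4-O3 measuring 0.98 Å at the product end of the path, and the saddle point has H4-O3 measuring 1.33 Å at the transition state. The forecast of 1.30 Å for H4-O3 is 0.03 Å shorter than the calculated value and counts as a hit. One torsion completes the geometry: the optimised structure has an angle H4-C4-C9-Se5 of -11° at the transition state.

How far has each bond come? For that question, the bond orders are of Wiberg's kind, in the IAO basis and the charges are IAO charges, at B3LYP-D3(BJ)/def2-SVP. The saddle point holds a bond order of 0.37 for H4-O3 at the transition state, a bond order of 0.53 for H4-C4 and a bond order of 0.40 for C9-Se5. Beside them stands a bond order of 1.30 for C4-C9. The bond order of C9-Se5 at the transition state, 0.40, is smaller than that of H4-C4, 0.53.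

Where does the charge go as these bonds change? Selenium enters with a charge of 1.06 e on Se5 at the reactant end of the path and stands at the saddle point with a charge of 0.68 e on Se5 at the transition state. Oxygen enters with a charge of -0.90 e on O3 at the reactant end of the path and stands there with a charge of -0.74 e on O3 at the transition state.

Does the saddle point lie toward one end of the path or in the middle? H4-O3 has made 44% of its change in bond order; H4-C4 has made 45% of its change in bond order; C9-Se5 has made 51% of its change in bond order. H4-C4 and H4-O3 are about equally far along at the transition state, and along the path H4-C4 and H4-O3 change together. The three forming and breaking bonds have made 47% of their change in bond order on average at the transition state, with a synchronicity of 0.96 at the transition state. The blind forecast that the transition state would be central holds: this is a central transition state.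

Only the energies are left. Here the level is M06-2X/def2-TZVP//B3LYP-D3(BJ)/def2-SVP in the gas phase, energies are told in electronic energy and a barrier is measured from the reactant at its lowest located minimum, save where something else is named. Between the two sides the calculation gives a 4.9 kcal/mol reaction energy in electronic energy between the separate, relaxed molecules of the two sides at M06-2X/def2-TZVP//B3LYP-D3(BJ)/def2-SVP in the gas phase.

Does a continuum around the molecule move the climb? At B3LYP-D3(BJ)/def2-SVP, in electronic energy, a conductor-like polarizable continuum model of acetonitrile in place of the gas phase raises the barrier, counted from the reactant at its lowest located minimum, by 1.2 kcal/mol. At B3LYP-D3(BJ)/def2-SVP, in electronic energy, a conductor-like polarizable continuum model of toluene in place of the gas phase moves the barrier, counted from the reactant at its lowest located minimum, by 0.7 kcal/mol: the two values count as about the same.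

How high, then, is the climb itself? On the geometries optimised at B3LYP-D3(BJ)/def2-SVP, the saddle point's and those of the minima on both sides, the barrier in electronic energy above the reactant at its lowest located minimum in the gas phase comes to 18.9 kcal/mol at B3LYP-D3(BJ)/def2-SVP, 21.2 kcal/mol at PBE0-D3(BJ)/def2-SVP, 23.6 kcal/mol at PBE0-D3(BJ)/def2-TZVP, 27.7 kcal/mol at ωB97M-V/def2-TZVP and 27.2 kcal/mol at M06-2X/def2-TZVP. The blind forecast of 17.0 kcal/mol for the barrier in electronic energy above the reactant at its lowest located minimum at M06-2X/def2-TZVP//B3LYP-D3(BJ)/def2-SVP in the gas phase lies 10.2 kcal/mol under the calculated value.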